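The 3-pyridyl member: `CC[C:8](=[O:7])/[C:4](c1cccnc1)=[C:5](/C)[O:6][SiH3:2]>>CC/[C:8]([O:7][SiH3:2])=[C:4](\c1cccnc1)[C:5](C)=[O:6]`
The ethoxy member: `CCO/[C:4]([C:8](CC)=[O:7])=[C:5](\C)[O:6][SiH3:2]>>CCO/[C:4](=[C:8](\CC)[O:7][SiH3:2])[C:5](C)=[O:6]`

As drawn, from left to right, either reaction is a 1,5-shift of a silyl group between the two oxygens of a silyl enol ether of a 1,3-dicarbonyl compound.

Shared by both: a chain of six carbons, with an ethyl group on C8, a methyl group on C5, and C4 between C8 and C5. In each reactant, C8 is a ketone carbon bearing O7, C4 and C5 are joined by a double bond, and O6 on C5 carries the silyl group, whose silicon is Si2 and which has three hydrogens on it. Both molecules are neutral.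

Bonds, same for both reactions: O7-Si2 forms and O6-Si2 breaks. As drawn, C5-O6 rises to a double bond, O7-C8 drops to a single bond, C8-C4 rises to a double bond and C4-C5 drops to a single bond.

The one group that's changed is the substituent on C4. In the 3-pyridyl member it's a pyridine ring, bonded to C4 through a ring carbon with a single ring carbon between that atom and the ring nitrogen. In the ethoxy member it's an ethoxy group, bonded to C4 through its oxygen. Note where C4 stands: it's bonded to C5 and C8, the carbons that carry O6 and O7, and it has no bond to Si2 on either side of the arrow.

Products: each is again a silyl enol ether, with Si2 on O7, the carbon-carbon double bond between C8 and C4, and C5 now a methyl ketone carbon bearing O6. C4 keeps its pyridine ring in the 3-pyridyl member and its ethoxy group in the ethoxy member.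

One set of geometries, from B3LYP-D3(BJ)/def2-SVP, serves both kinds of energy, and the harmonic frequencies come from there too; no lower barrier is named where the two lie within 1.0 kcal/mol; every barrier below is computed at B3LYP-D3(BJ)/def2-SVP in the gas phase; the zero of both barriers is the reactant at its lowest located minimum; a free energy here means 298.15 K and an ideal gas at 1 atm for every molecule.

The barriers in electronic energy are 4.8 kcal/mol for the 3-pyridyl member and 6.0 kcal/mol for the ethoxy member, a gap of 1.2 kcal/mol with the 3-pyridyl member as the lower.

In free energy one finds a barrier of 5.3 kcal/mol for the 3-pyridyl member and of 7.4 kcal/mol for the ethoxy member; the 3-pyridyl member's is the lower by 2.1 kcal/mol.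

With the change of the kind of energy the 3-pyridyl member's barrier moves by +0.5 kcal/mol and the ethoxy member's by +1.4 kcal/mol; the gap between the two, counted as the ethoxy member's barrier less the 3-pyridyl member's, changes from +1.2 kcal/mol to +2.1 kcal/mol, by 0.9 kcal/mol.

Among 42 counted pairs that 51 reactions of the class form, the sizes of the moves have these medians: 1.2 kcal/mol for a barrier, 0.4 kcal/mol for a gap; for eight of ten gaps the move is 0.6 kcal/mol or less; 16 of the pairs have a gap that is called in electronic energy: in free energy the order is kept in 13 of these, turned round in none and too close to call in 3; this pair is one of those counted.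

As for a further pair of this class, what the gap is in electronic energy serves as the estimate in free energy, and eight of ten stay within 0.6 kcal/mol of that; the barriers themselves move at least twice as far: 1.2 kcal/mol in the median against 0.4 kcal/mol; how true the harmonic treatment is lies outside these numbers.

Worked on this pair: a move of 0.9 kcal/mol, beyond the allowance of 0.6 kcal/mol; the order of the two holds, with the 3-pyridyl member the lower in electronic energy as in free energy.

How often such an estimate holds was counted on some computed cases of the class; for further cases it may hold less often.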